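The ring of `CC[C:7]1(CC)[N:3]=[N:6][CH2:8][S:4]1` has five members, and C7 in it carries two ethyl groups. S4 is the ring sulfur, bonded to C7 and C8. C8 is a methylene bonded to N6, and N3 and N6 are joined by a double bond. The reaction as drawn is `CC[C:7]1(CC)[N:3]=[N:6][CH2:8][S:4]1>>CC[C-:7](CC)[S+:4]=[CH2:8].[N:3]#[N:6]`. The step drawn here, read from left to right, is a loss of dinitrogen from a 2,5-dihydro-1,3,4-thiadiazole to a reactive thiocarbonyl ylide, which goes on to a thiirane in the Barton-Kellogg olefination. Two bonds break in the step: C8-N6 and N3-C7. N3 and N6 leave as dinitrogen, `N#N`, joined by a triple bond. The other product, `[CH2:8]=[S+:4][C-:7](CC)CC`, is an open chain: C8-S4 rises to a double bond, S4 bears a formal positive charge, and C7 bears a formal negative charge beside its two ethyl groups. Counted from the reactant at its lowest located minimum: electronic energies, gas phase, geometries from B3LYP-D3(BJ)/def2-SVP throughout. Between M06-2X/def2-TZVP and ωB97M-V/def2-TZVP this step's barrier moves by +1.2 kcal/mol: from 31.7 kcal/mol to 32.9 kcal/mol. The moves of 36 steps computed alike in its class have the median +1.8 kcal/mol; the middle eight tenths reach from +1.2 kcal/mol to +2.5 kcal/mol: this step lies at the lower edge of that span. What carries over to a next step computed alike is the barrier at M06-2X/def2-TZVP plus the class's median, with an allowance of 0.7 kcal/mol, as an estimate of the barrier at ωB97M-V/def2-TZVP: it held in eight of ten or more of these steps. By themselves this step's two barriers differ by 1.2 kcal/mol; once the median is added the distance is 0.6 kcal/mol (the sum: 33.5 kcal/mol): within the allowance. The 36 steps counted include this step.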